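`CO[C:9]([CH:7]=[CH2:5])=[CH2:2].C[C:8](C=O)=[CH2:4]`

The ring of six reacting atoms, C2, C9, C7, C5, C4 and C8, is where the bonds change in `CO[C:9]([CH:7]=[CH2:5])=[CH2:2].C[C:8](C=O)=[CH2:4]>>CO[C:9]1=[CH:7][CH2:5][CH2:4][C@:8](C)(C=O)[CH2:2]1`. As drawn, from left to right, this step is a Diels-Alder reaction. The methoxy group stands on C9; the methyl and formyl groups stand on C8. The ring closes through two new bonds, C5-C4 and C2-C8. Within it C7-C9 gains double-bond character, while C5-C7, C9-C2 and C4-C8 each drop to a single bond. The transition state on this path is exo, with the formyl group s-cis to the reacting C4-C8 double bond.

One saddle point connects these structures, yet its barrier can be quoted as several numbers. How high is it, what happens to the number from one kind of energy to the next, and from which starting point is it counted? The setting, unless another is named: electronic energy, ωB97M-V/def2-TZVP//B3LYP-D3(BJ)/def2-SVP, the gas phase, with a barrier measured from the separated molecules. For this saddle point the calculation gives a 21.6 kcal/mol barrier in electronic energy above the separated molecules at ωB97M-V/def2-TZVP//B3LYP-D3(BJ)/def2-SVP in the gas phase. The zero-point term comes in next, and the figure becomes a 23.2 kcal/mol barrier in electronic energy with zero-point energy above the separated molecules at ωB97M-V/def2-TZVP//B3LYP-D3(BJ)/def2-SVP in the gas phase. Enthalpy comes next, with a 22.4 kcal/mol barrier in enthalpy above the separated molecules at ωB97M-V/def2-TZVP//B3LYP-D3(BJ)/def2-SVP in the gas phase. Free energy is the next kind, and here the saddle point carries a 36.2 kcal/mol barrier in free energy (harmonic, 1 atm) above the separated molecules at ωB97M-V/def2-TZVP//B3LYP-D3(BJ)/def2-SVP in the gas phase. The treatment of low modes after Grimme gives each vibration an entropy between that of a harmonic oscillator and that of a free rotor, the softer the vibration the closer to the rotor, while zero-point energy and enthalpy stay harmonic. That treatment brings a 36.9 kcal/mol barrier in free energy (low modes after Grimme, 1 atm) above the separated molecules at ωB97M-V/def2-TZVP//B3LYP-D3(BJ)/def2-SVP in the gas phase. The standard state is the last thing varied here, and the harmonic treatment then gives a 34.3 kcal/mol barrier in free energy (harmonic, 1 M) above the separated molecules at ωB97M-V/def2-TZVP//B3LYP-D3(BJ)/def2-SVP in the gas phase. The low-mode treatment at the same standard state gives a 35.0 kcal/mol barrier in free energy (low modes after Grimme, 1 M) above the separated molecules at ωB97M-V/def2-TZVP//B3LYP-D3(BJ)/def2-SVP in the gas phase.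

From where is the barrier counted? Up to this point the zero has been the separated molecules. The complex of the two partners is a second zero, and there the calculation has a 21.3 kcal/mol barrier in electronic energy above the complex of the two partners at ωB97M-V/def2-TZVP//B3LYP-D3(BJ)/def2-SVP in the gas phase. For the same complex, free energy gives a 24.6 kcal/mol barrier in free energy (harmonic, 1 M) above the complex of the two partners at ωB97M-V/def2-TZVP//B3LYP-D3(BJ)/def2-SVP in the gas phase. How far apart do the two zeros lie? Counted from the complex of the two partners the barrier in electronic energy at B3LYP-D3(BJ)/def2-SVP in the gas phase is 1.5 kcal/mol higher than counted from the separated molecules. The depth of the complex is no sharp number here: in a double-zeta basis close partners borrow each other's basis functions, and that lowers both the complex and the transition state by a few kcal/mol against the separated molecules.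

Where does the step lead? The path ends at `COC1=CCC[C@](C)(C=O)C1`. The step has a reaction energy that comes to -33.1 kcal/mol in electronic energy between the minima at the two ends of the path at ωB97M-V/def2-TZVP//B3LYP-D3(BJ)/def2-SVP in the gas phase. It has a reaction energy that comes to -29.9 kcal/mol in electronic energy between the minima at the two ends of the path at B3LYP-D3(BJ)/def2-SVP in the gas phase.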